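`CO[C:2]1=[C:9](OC)[CH2:4][S:8](=O)(=O)[CH2:3]1`

C4-S8 and C3-S8 are the two bonds that have to break in `CO[C:2]1=[C:9](OC)[CH2:4][S:8](=O)(=O)[CH2:3]1>>CO[C:2]([C:9](OC)=[CH2:4])=[CH2:3].O=[S:8]=O`. The step drawn here, read from left to right, is a cheletropic loss of sulfur dioxide from a 3-sulfolene to a diene. The reactant is a five-membered ring of C2, C9, C4, S8 and C3. S8 carries two oxygen atoms, each drawn with a double bond to sulfur. C4 and C3 are methylene carbons, one on either side of S8; C4 is bonded to C9, and C3 to C2. C2 and C9 are joined by the one carbon-carbon double bond of the ring, and each of them bears a methoxy group through its oxygen. On the product side stand two separate molecules, and neither side carries a formal charge. One product is a diene, an open chain of four carbons that runs C3, C2, C9, C4, with a methylene end at C3 and another at C4. The other product is sulfur dioxide, in which S8 has no bond to carbon. C2-C3 rises to a double bond, and C4-C9 rises to a double bond. C9-C2 drops to a single bond. Both levels are run on one set of geometries, from B3LYP-D3(BJ)/def2-SVP; a reaction energy is the difference between the separate, relaxed molecules of the two sides; the energies are electronic, in the gas phase. From B3LYP-D3(BJ)/def2-SVP to B3LYP-D3(BJ)/def2-TZVP this step's reaction energy goes from -1.0 kcal/mol to 5.2 kcal/mol: a shift of +6.2 kcal/mol; the two levels give the reaction energy opposite signs. Within the class, over 493 counted steps, the same change of level shifts the reaction energy by +4.1 kcal/mol in the median, by +2.3 kcal/mol to +5.6 kcal/mol in eight of ten; this step, one of those counted, lies over that span. For a further step in this class, the class's rule gives its reaction energy at B3LYP-D3(BJ)/def2-TZVP as the one at B3LYP-D3(BJ)/def2-SVP plus 4.1 kcal/mol, with a margin of 1.8 kcal/mol (how far the span above reaches from its median); the margin is on the shift between the two levels alone, not on how accurate either level is. This step by the rule: -1.0 kcal/mol plus 4.1 kcal/mol comes to 3.1 kcal/mol, where B3LYP-D3(BJ)/def2-TZVP gives 5.2 kcal/mol, 2.1 kcal/mol away, outside the margin.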